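Five reacting atoms make up the ring at the saddle point of this step, and all the bond changes lie inside it: `CC(=O)[C:9]#[N+:5][O-:1].OC[C:2]#[CH:8]>>CC(=O)[c:9]1[n:5][o:1][cH:8][c:2]1CO`. The step drawn here, read from left to right, is a 1,3-dipolar cycloaddition of a nitrile oxide to an alkyne.

The left-hand molecule, `CC(=O)[C:9]#[N+:5][O-:1]`, is the nitrile oxide. Its carbon C9 carries an acetyl group and is joined by a triple bond to N5, which bears a formal positive charge. N5 is joined by a single bond to O1, which bears a formal negative charge. C9, N5 and O1 thus form an unbranched chain, with the acetyl group at the carbon end and nothing beyond the oxygen. The carbonyl carbon of the acetyl group is bonded directly to C9, and that group keeps all its bonds as drawn.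

The right-hand molecule, `[CH:8]#[C:2]CO`, is the alkyne. C2 and C8 are joined by a triple bond. C8 is the terminal carbon and bears one hydrogen. C2 bears a hydroxymethyl group, a methylene carbon with a free hydroxyl group on it, and this group also keeps all its bonds as drawn.

Two bonds form, and each joins an end of one molecule to an end of the other. C9-C2 forms between the carbon with the acetyl group and the carbon with the hydroxymethyl group. O1-C8 forms between the negatively charged oxygen and the terminal carbon. No bond breaks in the drawing. C9-N5 and C2-C8 are triple bonds on the left and ring bonds on the right.

New in the product, `CC(=O)[c:9]1[n:5][o:1][cH:8][c:2]1CO`, is a five-membered ring with nitrogen and oxygen side by side. It bears the acetyl group on C9, the hydroxymethyl group on C2 and a hydrogen on C8, and the formal charges on N5 and O1 are gone.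

Counted from the separated molecules; in this class two molecules meet at the saddle point; all at B3LYP-D3(BJ)/def2-SVP, geometries and harmonic frequencies too, as ideal gases at 298.15 K and 1 atm each. The Gibbs free energy of activation is the electronic barrier plus the changes in zero-point energy and thermal enthalpy, plus the entropy term, which is minus the temperature times the change in entropy. The barrier goes from 3.3 kcal/mol in electronic energy to 17.5 kcal/mol in free energy: by +14.2 kcal/mol. By itself the entropy term is +13.7 kcal/mol: two molecules that moved freely are one unit at the saddle point, and that motion is now vibration. Four in five of 118 counted reactions of the class show a correction from +11.8 kcal/mol to +15.2 kcal/mol, median +13.4 kcal/mol; here it lies inside that range. What to try on a further reaction of the class: add 13.4 kcal/mol, allow a margin of 1.8 kcal/mol; at least four cases in five stayed inside that. Here: 3.3 kcal/mol plus 13.4 kcal/mol makes 16.7 kcal/mol, against 17.5 kcal/mol computed: 0.8 kcal/mol apart, inside the margin.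

How often such an estimate holds was counted on some computed cases of the class; for further cases it may hold less often.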